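Every path here starts from the same pair of molecules, the dipole `C=C/[CH:2]=[N+:1](/C)[O-:6]` and the alkene `COC[C:9](C)=[CH2:7]`, and every path ends in a five-membered ring. What differs is which end of the alkene goes to which end of the dipole, and whether the approach is endo or exo.

Look at the dipole. C2 carries the vinyl group and is double-bonded to N1. N1 carries a methyl group and O6, with the formal positive charge on N1 and the formal negative charge on O6. In the alkene, C9 is the substituted carbon, with a methyl group and a methoxymethyl group on it, and C7 is the bare methylene end.

Put the substituted carbon C9 on oxygen and the reaction reads `C=C/[CH:2]=[N+:1](/C)[O-:6].COC[C:9](C)=[CH2:7]>>C=C[C@H:2]1[N:1](C)[O:6][C@:9](C)(COC)[CH2:7]1`. Two bonds form, C2-C7 and O6-C9, while C2-N1 drops to a single bond and C7-C9 drops to a single bond. Put C9 on carbon and the reaction reads `C=C/[CH:2]=[N+:1](/C)[O-:6].COC[C:9](C)=[CH2:7]>>C=C[C@@H:2]1[N:1](C)[O:6][CH2:7][C@:9]1(C)COC`. Here the two bonds that form are C2-C9 and O6-C7.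

Each way of joining the molecules comes in an exo and an endo form, and that gives four named paths, each with its own product. The exo substituted carbon at oxygen path leads to `C=C[C@@H:2]1[CH2:7][C@@:9](C)(COC)[O:6][N:1]1C`, and the endo substituted carbon at oxygen path leads to `C=C[C@@H:2]1[CH2:7][C@:9](C)(COC)[O:6][N:1]1C`. The endo substituted carbon at carbon path leads to `C=C[C@@H:2]1[N:1](C)[O:6][CH2:7][C@:9]1(C)COC`, and the exo substituted carbon at carbon path leads to `C=C[C@H:2]1[N:1](C)[O:6][CH2:7][C@:9]1(C)COC`. In the oxygen products, O6 is bonded to the carbon with the two substituents. In the carbon products, O6 is bonded to a ring methylene and C9 is bonded to C2.

A chemist choosing between these products has a few plain questions. How far have the new bonds come at each transition state? Do the two new bonds of a path keep pace? How high is each barrier? And what differs between the transition states of the two ways of joining?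

A word on terms for what comes next: the bond orders are of Wiberg's kind, in the IAO basis and the charges are IAO charges, at B3LYP-D3(BJ)/def2-SVP.

Take the exo substituted carbon at oxygen path, with C2-C7 and O6-C9 forming. The two forming bonds have made 41% of their change in bond order on average at the transition state of the exo substituted carbon at oxygen path, and C2-C7 and O6-C9 are about equally far along at the transition state of the exo substituted carbon at oxygen path. The optimised structure has a synchronicity of 0.94 at the transition state of the exo substituted carbon at oxygen path.

The endo substituted carbon at oxygen path has the same two bonds to make. The two forming bonds have made 41% of their change in bond order on average at the transition state of the endo substituted carbon at oxygen path, and C2-C7 and O6-C9 are about equally far along at the transition state of the endo substituted carbon at oxygen path. This structure comes with a synchronicity of 0.96 at the transition state of the endo substituted carbon at oxygen path.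

Now the carbon paths, with C2-C9 and O6-C7 forming. For the endo form, the two forming bonds have made 44% of their change in bond order on average at the transition state of the endo substituted carbon at carbon path, and O6-C7 and C2-C9 are about equally far along at the transition state of the endo substituted carbon at carbon path. That structure has a synchronicity of 0.95 at the transition state of the endo substituted carbon at carbon path. For the exo form, the two forming bonds have made 44% of their change in bond order on average at the transition state of the exo substituted carbon at carbon path, and the structure has a synchronicity of 0.92 at the transition state of the exo substituted carbon at carbon path. As for position along the path, the transition state is central in all four paths.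

That leaves the heights. Unless something else is named, barriers are counted from the separated molecules and given in electronic energy, in the gas phase, at ωB97M-V/def2-TZVP//B3LYP-D3(BJ)/def2-SVP. In the calculation, in rising order of the barrier in electronic energy above the separated molecules at ωB97M-V/def2-TZVP//B3LYP-D3(BJ)/def2-SVP in the gas phase: the exo substituted carbon at oxygen path, 14.6 kcal/mol, and the endo substituted carbon at oxygen path, 15.2 kcal/mol, about the same; the endo substituted carbon at carbon path, 19.5 kcal/mol, and the exo substituted carbon at carbon path, 19.6 kcal/mol, about the same.

The two oxygen paths come as a pair: the barrier in electronic energy above the separated molecules at ωB97M-V/def2-TZVP//B3LYP-D3(BJ)/def2-SVP in the gas phase of the exo substituted carbon at oxygen path and that of the endo substituted carbon at oxygen path lie 0.6 kcal/mol apart, which counts as about the same. Between those two, the exo substituted carbon at oxygen path and the endo substituted carbon at oxygen path lie too close to name a winner. Now each carbon path beside the exo substituted carbon at oxygen path. The barrier in electronic energy above the separated molecules at ωB97M-V/def2-TZVP//B3LYP-D3(BJ)/def2-SVP in the gas phase of the exo substituted carbon at oxygen path lies 4.9 kcal/mol below that of the endo substituted carbon at carbon path. The barrier in electronic energy above the separated molecules at ωB97M-V/def2-TZVP//B3LYP-D3(BJ)/def2-SVP in the gas phase of the exo substituted carbon at oxygen path lies 5.0 kcal/mol below that of the exo substituted carbon at carbon path. Across the series, the calculation shows a range of 5.0 kcal/mol between the lowest and the highest value of the barrier in electronic energy above the separated molecules at ωB97M-V/def2-TZVP//B3LYP-D3(BJ)/def2-SVP in the gas phase in the series.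

What differs between the transition states? Start with the carbons in play. The exo oxygen structure has C7 with a charge of -0.33 e at the transition state of the exo substituted carbon at oxygen path, C9 with a charge of 0.08 e and C2 with a charge of -0.03 e. Its endo counterpart has C7 with a charge of -0.33 e at the transition state of the endo substituted carbon at oxygen path, C9 with a charge of 0.08 e and C2 with a charge of -0.03 e. On the carbon side, the endo structure has C9 with a charge of -0.05 e at the transition state of the endo substituted carbon at carbon path, C7 with a charge of -0.20 e and C2 with a charge of -0.04 e. The exo structure there has C9 with a charge of -0.05 e at the transition state of the exo substituted carbon at carbon path, C7 with a charge of -0.19 e and C2 with a charge of -0.05 e.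

Then O6, which gains a new bond on every path. On that atom, in rising order of the charge on O6 at the transition state: the endo substituted carbon at oxygen path, -0.44 e, and the exo substituted carbon at oxygen path, -0.44 e, about the same; the endo substituted carbon at carbon path, -0.40 e, and the exo substituted carbon at carbon path, -0.40 e, about the same.

Does the charge on O6 go along with the barrier here?

Among the four paths, in every pair that differs in both, the lower barrier in electronic energy above the separated molecules at ωB97M-V/def2-TZVP//B3LYP-D3(BJ)/def2-SVP in the gas phase goes with the more negative charge on O6 at the transition state.

Now the products of the four paths. Going from the starting pair to each of them, in rising order of the reaction energy in electronic energy between the separate, relaxed molecules of the two sides at ωB97M-V/def2-TZVP//B3LYP-D3(BJ)/def2-SVP in the gas phase: the endo substituted carbon at oxygen path, -34.2 kcal/mol; the exo substituted carbon at oxygen path, -32.1 kcal/mol; the endo substituted carbon at carbon path, -28.2 kcal/mol, and the exo substituted carbon at carbon path, -27.9 kcal/mol, about the same.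

Does the reaction energy go along with the barrier here?

Among the four paths, in every pair that differs in both, the lower barrier in electronic energy above the separated molecules at ωB97M-V/def2-TZVP//B3LYP-D3(BJ)/def2-SVP in the gas phase goes with the lower reaction energy between the separate, relaxed molecules of the two sides.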